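Note to self: read the structures before touching any energy. In `C[S:1]C`, S1 carries two methyl groups and nothing else. In `[Br:4][CH2:7]Cc1ccccc1`, C7 is a methylene that holds Br4 and is joined to a second methylene, and that second carbon bears the phenyl ring. The ring is not attached to C7 directly, and none of its bonds is on the list of changes. The step as drawn: `C[S:1]C.c1ccc(C[CH2:7][Br:4])cc1>>C[S+:1](C)[CH2:7]Cc1ccccc1.[Br-:4]`. As drawn, from left to right, this step is a bimolecular alkylation of a sulfide by an alkyl halide to a sulfonium salt. Two bonds change: S1-C7 forms and C7-Br4 breaks. S1 is neutral on the left and carries a formal positive charge on the right, and Br4 ends as bromide with a formal negative charge.

From the structures one would expect S1 to attack C7 from the side opposite Br4. The forecaster reasoned that such a displacement would run through a single transition state with no intermediate. The ring should offer no special help at C7 since it is not conjugated with that carbon. The forecaster thought that bromide would leave with relative ease. A neutral sulfur attacking should separate charge at the transition state. The forecaster reasoned that the polar medium would stabilize this and keep the barrier in the ordinary range for such displacements. The forecaster expected a roughly synchronous change, with C7-Br4 stretching slightly ahead of S1-C7 since the soft bromide yields readily. The forecaster judged that the transition state would be central.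

For what comes next, the level is B3LYP-D3(BJ)/ma-def2-SVP (with p functions on hydrogen) in a conductor-like polarizable continuum model of acetonitrile and the energies are given in electronic energy, unless something else is named; a barrier is counted from the complex of the two partners; the geometries were optimised in that medium too. By bond order is meant the Wiberg bond order in the IAO basis, by charge the IAO charge.

Where does the transition state lie? The transition state lies at 45% of the stretch of the path in which the bonds change. The blind forecast that the transition state would be central holds: judged by how far the bond changes have come, the transition state is central. Watch S1-C7 and C7-Br4 at that point: at 45% of the stretch of the path in which the bonds change the electronic energy at B3LYP-D3(BJ)/ma-def2-SVP (with p functions on hydrogen) in a conductor-like polarizable continuum model of acetonitrile is 15.1 kcal/mol above the complex of the two partners, with S1-C7 at 2.55 Å (bond order 0.34), C7-Br4 at 2.51 Å (0.48). The climb comes out as a 15.1 kcal/mol barrier in electronic energy above the complex of the two partners at B3LYP-D3(BJ)/ma-def2-SVP (with p functions on hydrogen) in a conductor-like polarizable continuum model of acetonitrile. Beside it stands a 20.8 kcal/mol barrier in electronic energy above the complex of the two partners at ωB97M-V/def2-TZVP//B3LYP-D3(BJ)/ma-def2-SVP (with p functions on hydrogen) in a conductor-like polarizable continuum model of acetonitrile. Regarding the height, the blind forecast of 23.0 kcal/mol for the barrier in electronic energy above the complex of the two partners at B3LYP-D3(BJ)/ma-def2-SVP (with p functions on hydrogen) in a conductor-like polarizable continuum model of acetonitrile lies 7.9 kcal/mol over the calculated value.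

What is the sequence of the two bond changes along the path? The blind forecast that C7-Br4 would change before S1-C7 along the path has the numbers leaning in its favour: the bond orders at the transition state put C7-Br4 ahead, though the lead is not large enough on every measure for a firm call. The forecast that the path would run in one stage holds: along the path the bonds change in one stage.

Then S1-C7 and C7-Br4 once more: at 97% of the stretch of the path in which the bonds change the electronic energy at B3LYP-D3(BJ)/ma-def2-SVP (with p functions on hydrogen) in a conductor-like polarizable continuum model of acetonitrile is 0.9 kcal/mol below the complex of the two partners, with S1-C7 at 1.99 Å (bond order 0.87), C7-Br4 at 3.00 Å (0.05). At 97% of that stretch the path is not yet at its end: the energy there lies 9.8 kcal/mol above the minimum at the product end of the path. The calculation gives a reaction energy of -10.7 kcal/mol in electronic energy between the minima at the two ends of the path at B3LYP-D3(BJ)/ma-def2-SVP (with p functions on hydrogen) in a conductor-like polarizable continuum model of acetonitrile.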